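Start with what you can read off the drawing, and look at the groups on the atoms that react: `O=[C:8]=[CH2:9].CS[C:1]#[C:5]C>>CS[C:1]1=[C:5](C)[C:8](=O)[CH2:9]1`. As drawn, from left to right, this step is a [2+2] cycloaddition of a ketene with an alkyne to a cyclobutenone.

Take the ketene. Its two reacting carbons are C8 and C9, joined by a double bond. What does C8 carry? An oxygen, joined by a double bond of its own, and C8 has no hydrogen. C9 is a methylene end with two hydrogens. The ketene is a chain of three heavy atoms, with C8 in the middle and C9 and the oxygen at the two ends.

Now the alkyne. Its reacting carbons are C1 and C5, joined by a triple bond. What sits on them? C1 carries a sulfur atom, and that sulfur carries a methyl group. C5 carries a methyl group directly on carbon. Neither alkyne carbon bears a hydrogen, and each has one substituent.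

Which end of the ketene meets which end of the alkyne? The labels tell you. The methylene end, C9, bonds to the sulfur-bearing carbon, C1, and C8 bonds to the methyl-bearing carbon, C5. Two bonds form, C9-C1 and C8-C5, and no bond breaks.

What becomes of the bonds that were already there? C9-C8 drops to a single bond. C1-C5 is a triple bond in the alkyne and a double bond in the product.

What is new in the product is a four-membered ring of carbon atoms. In that ring C8 bears the doubly bonded oxygen, C9 bears two hydrogens, C1 bears the sulfur with its methyl group, and C5 bears its methyl group.

In this class two molecules meet at the saddle point; level, geometries and harmonic frequencies: B3LYP-D3(BJ)/def2-SVP; ideal gases, 298.15 K, 1 atm each; barriers count from the separated molecules. Added here are the changes in zero-point energy and thermal enthalpy and the entropy term, which is minus the temperature times the change in entropy. In electronic energy 14.7 kcal/mol, in free energy 29.0 kcal/mol: this reaction's correction comes to +14.3 kcal/mol. By itself the entropy term is +13.1 kcal/mol: two molecules that moved freely are one unit at the saddle point, and that motion is now vibration. Over 70 counted reactions of the class: a median of +11.9 kcal/mol, +10.2 kcal/mol to +13.6 kcal/mol for four in five; here it lies over that range. Among these reactions a correction of +11.9 kcal/mol brought the electronic barrier to the one in free energy, within a margin of 1.7 kcal/mol, in at least four cases in five. Here: 26.6 kcal/mol by the sum, 29.0 kcal/mol by the calculation: 2.4 kcal/mol apart, outside the margin. B3LYP-D3(BJ)/def2-SVP puts this step's electronic barrier too low: on the same geometries ωB97M-V/def2-TZVP gives 23.3 kcal/mol.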